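`O=[C:8]1[CH2:3][CH:2]=[C:5](c2ccccc2Cl)[CH2:6][O:4]1`

Keep your eye on two bonds, C3-C8 and C6-O4, as you read this reaction: `O=[C:8]1[CH2:3][CH:2]=[C:5](c2ccccc2Cl)[CH2:6][O:4]1>>O=[C:8]=[O:4].Clc1ccccc1[C:5]([CH:2]=[CH2:3])=[CH2:6]`. The step drawn here, read from left to right, is a retro-hetero-Diels-Alder loss of carbon dioxide from a 3,6-dihydro-2-pyranone to a diene.

What do you have on the left? One molecule, `O=[C:8]1[CH2:3][CH:2]=[C:5](c2ccccc2Cl)[CH2:6][O:4]1`, a six-membered cyclic ester. Walk round its ring from the carbonyl carbon and you pass C8, C3, C2, C5, C6 and O4, with O4 as the ester oxygen joined back to C8. The ring's double bond stands between C2 and C5. What do you have on the right? Two molecules: carbon dioxide, `O=[C:8]=[O:4]`, and the diene `[CH2:3]=[CH:2][C:5](=[CH2:6])c1ccccc1Cl`. Which bonds are gone? C3-C8 breaks, and C6-O4 breaks. Which are new? Look for a pair of atoms joined on the right and apart on the left, and you find none. What you do find is a change of bond order at four places. O4-C8 rises to a double bond, and C8 is now the carbon of carbon dioxide. In the carbon chain, C3-C2 rises to a double bond, C5-C6 rises to a double bond, and C2-C5 drops to a single bond. What sits at these atoms? C3 and C6 are ring methylene carbons, and they become the two methylene ends of the diene. C2 carries one hydrogen. C5 carries a phenyl group with chlorine ortho to the point of attachment. C8 carries the carbonyl oxygen.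

The two reaction energies told here are taken between the separate, relaxed molecules of the two sides, as the product side's energy less the reactant side's; energies, geometries and harmonic frequencies alike come from B3LYP-D3(BJ)/def2-SVP, gas phase; in this class one molecule becomes two; 298.15 K, every species an ideal gas at 1 atm. The electronic reaction energy of this step, 3.4 kcal/mol, becomes -11.8 kcal/mol in free energy: the correction amounts to -15.2 kcal/mol. By itself the entropy term is -12.6 kcal/mol: each of the two products has translation and rotation of its own, where the one reactant had a single share; the rest of the correction, -2.6 kcal/mol, is zero-point energy and thermal enthalpy. Over all 8,144 computed steps in which one molecule becomes two, whatever their class, none larger than 24 non-hydrogen atoms, the corrections have their median at -15.1 kcal/mol; -17.1 kcal/mol to -13.3 kcal/mol holds four in five; so a step of no known class is estimated by its electronic reaction energy less 15.1 kcal/mol, with 2.0 kcal/mol as the margin. That margin comes from the steps counted, most of which lose a small molecule, and does not hold for every class: many steps that split a molecule take off about 18 kcal/mol. Counting this class alone, 492 steps give a median correction of -14.5 kcal/mol, four in five between -15.2 kcal/mol and -13.7 kcal/mol; this step lies at the lower end of that range. The reaction energy in free energy of a further step of this class is estimated by its electronic reaction energy less 14.5 kcal/mol, the margin being 0.8 kcal/mol, as far as that range reaches from the median; it is the correction's spread that the margin measures: how accurate the reaction energy is at this level is another matter. For this step the coarser estimate is -11.7 kcal/mol, the computed value -11.8 kcal/mol: 0.1 kcal/mol away, inside the coarser rule's margin of 2.0 kcal/mol. The class's rule yields 3.4 kcal/mol less 14.5 kcal/mol, that is -11.1 kcal/mol, and leaves 0.7 kcal/mol to the computed -11.8 kcal/mol: inside the class's margin of 0.8 kcal/mol; of the two the rule by the count of molecules lands nearer.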